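I read the drawing before anything else. `c1ccc([C:4](COC/[CH:6]=[CH:1]/[CH:3]=[CH2:2])=[CH2:7])nc1>>c1ccc([C@@:4]23COC[C@@H:6]2[CH:1]=[CH:3][CH2:2][CH2:7]3)nc1`

C4 carries a pyridine ring, bonded through the ring carbon next to the nitrogen. C7 is the methylene end of the double bond at C4. From C4 a chain runs through a methylene group, the ether oxygen and a second methylene group to C6. C6 starts the diene, with double bonds at C1-C6 and C2-C3, and C2 is its methylene end.

Now the bonds. C2-C7 forms. C6-C4 forms. C3-C1 rises to a double bond. C2-C3 drops to a single bond. C1-C6 drops to a single bond. C7-C4 drops to a single bond. In the product I count a six-membered carbon ring and a five-membered ring that holds the oxygen.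

As drawn, from left to right, this step is an intramolecular Diels-Alder reaction.

I settle the geometry next. The saddle point and the minima on both sides were optimised at B3LYP-D3(BJ)/def2-SVP. The ring fusion at the saddle point is cis. I fix the convention before any number: barriers are counted from the reactant at its lowest located minimum; unless something else is named they are given in electronic energy, in the gas phase, at B3LYP-D3(BJ)/def2-SVP.

What does the barrier do at the two other levels? Which way does each shift go, and by how much? I take M06-2X/6-31G(d) as a single point on those geometries. Going from B3LYP-D3(BJ)/def2-SVP to M06-2X/6-31G(d)//B3LYP-D3(BJ)/def2-SVP, in electronic energy in the gas phase, raises the barrier, counted from the reactant at its lowest located minimum, by 1.9 kcal/mol. Then I take M06-2X/def2-TZVP, again as a single point. Going from B3LYP-D3(BJ)/def2-SVP to M06-2X/def2-TZVP//B3LYP-D3(BJ)/def2-SVP, in electronic energy in the gas phase, raises the barrier, counted from the reactant at its lowest located minimum, by 5.0 kcal/mol.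

Those are the shifts. How high is the barrier itself at each level? On the geometries optimised at B3LYP-D3(BJ)/def2-SVP, the saddle point's and those of the minima on both sides, the barrier in electronic energy above the reactant at its lowest located minimum in the gas phase comes to 17.5 kcal/mol at B3LYP-D3(BJ)/def2-SVP, 19.4 kcal/mol at M06-2X/6-31G(d) and 22.5 kcal/mol at M06-2X/def2-TZVP.

Now the reaction energies, in the same order of levels. I start with a -33.9 kcal/mol reaction energy in electronic energy between the separate, relaxed molecules of the two sides at B3LYP-D3(BJ)/def2-SVP in the gas phase. Next comes a -40.5 kcal/mol reaction energy in electronic energy between the separate, relaxed molecules of the two sides at M06-2X/6-31G(d)//B3LYP-D3(BJ)/def2-SVP in the gas phase. I end with a -35.3 kcal/mol reaction energy in electronic energy between the separate, relaxed molecules of the two sides at M06-2X/def2-TZVP//B3LYP-D3(BJ)/def2-SVP in the gas phase.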